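`COCc1ccc[n:3]c1.[CH2:4]1[O:6][O:1]1`

N3 of the pyridine `COCc1cccnc1` bears no substituent and has a ring CH carbon on each side; the methoxymethyl group stands on the next ring carbon along from one of these. The dioxirane `[CH2:4]1[O:6][O:1]1` is a three-membered ring of C4, O1 and O6, with two hydrogens on C4 and nothing on either oxygen beyond the ring bonds. Drawn with labels: `COCc1ccc[n:3]c1.[CH2:4]1[O:6][O:1]1>>COCc1ccc[n+:3]([O-:6])c1.[CH2:4]=[O:1]`. As drawn, from left to right, this step is an oxidation of a pyridine at nitrogen to its N-oxide by a dioxirane. The oxygen that moves is O6, and N3 is the atom that takes it: N3-O6 forms. O6 has two ring bonds to give up. O6-O1 breaks, and O6-C4 breaks. O1 is left with C4 as its one partner, and O1-C4 rises to a double bond. New in `COCc1ccc[n+:3]([O-:6])c1` is the N-oxide unit: N3 now carries a formal positive charge and O6, bonded to N3 alone, a formal negative charge. The second product, `[CH2:4]=[O:1]`, is formaldehyde, built from C4 and O1. Geometries from B3LYP-D3(BJ)/def2-SVP; on them electronic energies in the gas phase, barriers from the separated molecules. At B3LYP-D3(BJ)/def2-SVP this step's barrier is 10.0 kcal/mol, at ωB97M-V/def2-TZVP 20.8 kcal/mol: a move by +10.8 kcal/mol. In its class 33 steps are computed alike, median move +11.1 kcal/mol; eight of ten are found in the span from +10.6 kcal/mol to +11.9 kcal/mol: this step lies inside that span. On a next step computed alike the B3LYP-D3(BJ)/def2-SVP barrier and the class's median together estimate the barrier that ωB97M-V/def2-TZVP would give, allowance 0.8 kcal/mol: it held in eight of ten or more of these steps. With no median added, this step's two barriers, 10.0 kcal/mol and 20.8 kcal/mol, are 10.8 kcal/mol apart; the sum with the median, 21.1 kcal/mol, is 0.3 kcal/mol off, within the allowance. This step does not belong to the 33 steps counted.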